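The reactant `CCC/[N:4]=[CH:1]/[C:2]1=[C:6]([CH3:3])CCC1` holds a five-membered carbon ring with one double bond in it. That ring double bond joins C2 and C6. C2 carries the imine carbon C1, and C6 carries the methyl carbon C3, which holds H3. N4 is the imine nitrogen, doubly bonded to C1 and bearing a propyl group. With labels on the reacting atoms, the step as drawn is `CCC/[N:4]=[CH:1]/[C:2]1=[C:6]([CH3:3])CCC1>>CCC[NH:4]/[CH:1]=[C:2]1/CCC[C:6]1=[CH2:3]`.

As drawn, from left to right, this step is a [1,5] sigmatropic shift of hydrogen from a methyl group, cis to the imine carbon and facing the lone pair of nitrogen, to the nitrogen of a 1-azadiene, giving a dienamine.

Reading the two sides against each other, H3-C3 breaks and H3-N4 forms. C3-C6 rises to a double bond, and C2-C1 rises to a double bond. C6-C2 drops to a single bond, and C1-N4 drops to a single bond.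

The forecaster pictured a cyclic transition state in which H3 would pass from C3 to N4. The forecaster reasoned that the strong new bond to nitrogen would lower the barrier somewhat, but it thought the step would remain a slow thermal process. The forecaster expected two ends of comparable stability, which should place the transition state near the middle of the path. The forecaster concluded that the breaking and forming bonds would change together, in a single smooth stage.

On the energies that come next, what follows is electronic energy at B3LYP-D3(BJ)/def2-SVP in the gas phase, with each barrier counted from the minimum at the reactant end of the path, wherever nothing else is named. Bond orders are Wiberg bond orders in the IAO basis.

Where does the transition state lie? The transition state is reached at 42% of the stretch of the path in which the bonds change. In the calculation, the atoms to watch are C3, H3 and N4: once 42% of the stretch of the path in which the bonds change lies behind, the electronic energy at B3LYP-D3(BJ)/def2-SVP in the gas phase has come to 27.9 kcal/mol above the minimum at the reactant end of the path; H3-N4 measures 1.32 Å (bond order 0.45), H3-C3 measures 1.42 Å (0.44).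

The calculation puts the climb at a 31.6 kcal/mol barrier at ωB97M-V/def2-TZVP//B3LYP-D3(BJ)/def2-SVP in the gas phase, in electronic energy, above the minimum at the reactant end of the path. On the path itself, the climb comes to a 27.9 kcal/mol barrier at B3LYP-D3(BJ)/def2-SVP in the gas phase, in electronic energy, above the minimum at the reactant end of the path. The blind forecast of 35.0 kcal/mol for the barrier in electronic energy above the minimum at the reactant end of the path at B3LYP-D3(BJ)/def2-SVP in the gas phase came out 7.1 kcal/mol too high.

The blind forecast that the transition state would be central holds: judged by how far the bond changes have come at the transition state, 52% on average (under 40% early, over 60% late), the transition state is central; the per cent of the stretch says where it lies on the way, which is another measure.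

How do H3-C3 and H3-N4 stand against each other at the transition state? H3-C3 and H3-N4 are about equally far along at the transition state. H3-C3 reaches half of its change at 40% of the stretch of the path in which the bonds change, and H3-N4 reaches half of its change at 42% of that stretch. The blind forecast that the two bonds would change together along the path is left without a verdict here.

For the profile as a whole, the forecast that the path would run in one stage holds: the path runs in one stage.

Next in view are the same atoms, N4, H3 and C3: once 95% of the stretch of the path in which the bonds change lies behind, the electronic energy at B3LYP-D3(BJ)/def2-SVP in the gas phase has come to 11.9 kcal/mol above the minimum at the reactant end of the path; H3-N4 measures 1.02 Å (bond order 0.83), H3-C3 measures 1.93 Å (0.05).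

From the point at 95% of that stretch the energy has 7.0 kcal/mol yet to fall to the minimum at the product end of the path. The calculation gives a 4.9 kcal/mol reaction energy at B3LYP-D3(BJ)/def2-SVP in the gas phase, in electronic energy, between the minima at the two ends of the path. At this level, the step is more uphill than the forecaster's guess of two ends of comparable stability implied.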